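Student: How far does the barrier of this fragmentation depend on the level at which it is evaluated?

Tutor: Let us begin with the molecule, `N[C@@H:4]([C:7]#[N:6])[CH:8]1C[CH2:3]1`. C4 carries an amino group, the cyano group C7-N6 and a cyclopropyl ring, which it meets at C8. Next to C8 in that three-membered ring sits C3, and C3 bears H3. The products are `[CH:8]1=[CH:3]C1` and `[NH:6]=[C:7]=[CH:4]N`. Read the changes off the two sides. C4-C8 breaks, which frees the ring from the rest. C3-H3 breaks and N6-H3 forms, and with that the hydrogen has passed from the ring carbon to the nitrogen of the cyano group. C8-C3 rises to a double bond and gives the ring alkene. C4-C7 rises to a double bond, while C7-N6 drops to a double bond. At the saddle point the reacting atoms N6, H3, C3, C8, C4 and C7 form a ring of six atoms.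

The saddle point and the minima on both sides of it were optimised at B3LYP-D3(BJ)/def2-SVP; every other level enters as a single point on those structures. Before any energy, the convention: unless something else is named, an energy here is an electronic energy at B3LYP-D3(BJ)/def2-SVP in the gas phase, and a barrier is counted from the minimum at the reactant end of the path.

What is open, then? What does the dispersion term do to the barrier? What does each of the two other levels do to it? And how high is the barrier at each level?

On the dispersion term: at B3LYP-D3(BJ)/def2-SVP, in electronic energy, the D3(BJ) dispersion term moves the barrier, counted from the minimum at the reactant end of the path, by 0.7 kcal/mol, which counts as about the same. For the next level in line, going from B3LYP-D3(BJ)/def2-SVP to M06-2X/def2-TZVP//B3LYP-D3(BJ)/def2-SVP, in electronic energy in the gas phase, raises the barrier, counted from the minimum at the reactant end of the path, by 7.1 kcal/mol. For the remaining one, going from B3LYP-D3(BJ)/def2-SVP to ωB97M-V/def2-TZVP//B3LYP-D3(BJ)/def2-SVP, in electronic energy in the gas phase, raises the barrier, counted from the minimum at the reactant end of the path, by 9.0 kcal/mol.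

Now the barriers themselves: the barrier in electronic energy above the minimum at the reactant end of the path in the gas phase, always with the saddle point and the minima on both sides as optimised at B3LYP-D3(BJ)/def2-SVP, comes to 80.6 kcal/mol at B3LYP-D3(BJ)/def2-SVP, 81.3 kcal/mol at B3LYP/def2-SVP, 87.7 kcal/mol at M06-2X/def2-TZVP and 89.6 kcal/mol at ωB97M-V/def2-TZVP.

The reaction energies come in the same order of levels. At the geometry's own level the calculation finds a reaction energy in electronic energy between the minima at the two ends of the path at B3LYP-D3(BJ)/def2-SVP in the gas phase that comes to 73.1 kcal/mol. With the dispersion term left out there is a reaction energy in electronic energy between the minima at the two ends of the path at B3LYP/def2-SVP//B3LYP-D3(BJ)/def2-SVP in the gas phase that comes to 72.0 kcal/mol. Next stands a reaction energy in electronic energy between the minima at the two ends of the path at M06-2X/def2-TZVP//B3LYP-D3(BJ)/def2-SVP in the gas phase that comes to 75.6 kcal/mol. The series closes with a reaction energy in electronic energy between the minima at the two ends of the path at ωB97M-V/def2-TZVP//B3LYP-D3(BJ)/def2-SVP in the gas phase that comes to 77.4 kcal/mol.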